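Start with what sits on the reacting atoms. The amine `CC[CH:5](C)[NH2:8]` carries on C5 a methyl group, an ethyl group, the hydrogen H5 and the amino nitrogen N8, which in turn holds H8. The partner `N=[C:2]=[NH:3]` is a chain of three heavy atoms: C2 in the middle, doubly bonded to a nitrogen on either side, one of them N3. The products are the imine `[H]/[N:8]=[C:5](\C)CC` and `[H]/N=[CH:2]\[NH2:3]`. Reading one side against the other, C5-H5 breaks and C2-H5 forms, N8-H8 breaks and N3-H8 forms. C5-N8 rises to a double bond, and N3-C2 drops to a single bond. The whole change reads `CC[CH:5](C)[NH2:8].N=[C:2]=[NH:3]>>[H]/[N:8]=[C:5](\C)CC.[H]/N=[CH:2]\[NH2:3]`, and at the transition state the reacting atoms form a ring of six.

What would one expect from the drawing alone? The forecaster reasoned that the two hydrogens are unequal. It thought that H8 on nitrogen is the acidic one and that N3 should accept it readily, so N3-H8 should change before N8-H8 has let go. The forecaster mistook C5 for a carbon without special activation, though the lone pair on N8 activates C5-H5 toward hydride transfer, and so argued that H5 is the harder hydrogen to move. For that reason it expected the transition state to be late. The forecaster judged that this unevenness would not split the path, so the path should run in one stage. It expected the barrier to be paid mainly for breaking the bond from carbon to hydrogen in a cyclic arrangement.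

Now the path itself, from the reactant end. Two conventions come beforehand: energies are given in electronic energy at B3LYP-D3(BJ)/def2-SVP in the gas phase, unless something else is named, and a barrier is counted from the complex of the two partners; and by bond order is meant the Wiberg bond order in the IAO basis, by charge the IAO charge.

The place to look on the way up is the pair of hydrogens, each between its old and its new atom. In the calculation, 24% into the stretch of the path in which the bonds change, the electronic energy at B3LYP-D3(BJ)/def2-SVP in the gas phase stands at 27.7 kcal/mol above the complex of the two partners; C2-H5 is 1.61 Å long (bond order 0.16), N3-H8 is 1.89 Å long (0.07), C5-H5 is 1.15 Å long (0.75), N8-H8 is 1.03 Å long (0.85).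

Where is the top? The calculation finds that the transition state lies at 50% of the stretch of the path in which the bonds change. The height there is a 36.8 kcal/mol barrier in electronic energy above the complex of the two partners at B3LYP-D3(BJ)/def2-SVP in the gas phase. Single-point energies on the same geometries give a 44.6 kcal/mol barrier in electronic energy above the complex of the two partners at ωB97M-V/def2-TZVP//B3LYP-D3(BJ)/def2-SVP in the gas phase. On the height, the blind forecast of 32.0 kcal/mol for the barrier in electronic energy above the complex of the two partners at B3LYP-D3(BJ)/def2-SVP in the gas phase came out 4.8 kcal/mol too low. As to where the top sits among the bond changes, the blind forecast that the transition state would be late does not hold: judged by how far the bond changes have come, the transition state is central.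

Do the two hydrogens travel as a pair? Each transfer has its own midpoint. On the carbon side, C5-H5 reaches half of its change at 44% of the stretch of the path in which the bonds change, and C2-H5 reaches half of its change at 45% of that stretch. On the nitrogen side, N8-H8 reaches half of its change at 72% of that stretch, and N3-H8 reaches half of its change at 72% of that stretch. Between the two sides, along the path N8-H8 lags behind C5-H5. The blind forecast that N3-H8 would change before N8-H8 along the path does not hold: along the path N8-H8 and N3-H8 change together.

What remains is the product end, where the thing to check is whether H8 has arrived on N3 and what is left of the old bonds. Computed there, 98% into the stretch of the path in which the bonds change, the electronic energy at B3LYP-D3(BJ)/def2-SVP in the gas phase stands at 11.2 kcal/mol above the complex of the two partners; C2-H5 is 1.08 Å long (bond order 0.87), N3-H8 is 1.04 Å long (0.78), C5-H5 is 1.80 Å long (0.05), N8-H8 is 1.68 Å long (0.13).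

Is there any resting place between the two transfers? Regarding the shape of the path, the blind forecast that the path would run in one stage holds: the path has a single stage.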